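The forecaster in this case could see the structures, the bonds that change, the level and the medium; it could see no number of the calculation. How high the barrier stands and how long the forming bond is at the saddle point lay outside its view.

The step as drawn is `s1c(NCc2ccc(C(OC)=O)cc2)nc2CC[C@@H](Cc12)N(CCC)C(N[c:8]1c(F)cc[cH:4][cH:6]1)=O.[CH3:7]>>N(c1sc2C[C@@H](N(CCC)C(N[C:8]3[C@H:6]([CH:4]=CC=C3F)[CH3:7])=O)CCc2n1)Cc1ccc(cc1)C(=O)OC`. The step is an addition of a small carbon radical to a carbon of a six-membered aromatic ring. In the substrate, C6 is a ring carbon bearing hydrogen, with C8 on one side and C4 on the other. C8 carries the urea nitrogen, and the other ring neighbour of C8 carries the fluorine. The methyl radical supplies C7. The bond C6-C7 forms, and C8-C6 and C6-C4 each drop to a single bond as drawn. In the product, C6 bears both a hydrogen and C7, and C8 is drawn as the radical carbon.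

The forecaster expected a clearly exothermic step. It reasoned that the new carbon-carbon sigma bond should more than repay what the ring would give up. The forecaster inferred an early transition state, with a long forming bond and only slight puckering at C6. The forecaster judged the methyl radical small and nearly neutral in polarity, with slight nucleophilic character. It expected ring electronics to shift the barrier only modestly. Attack at C6 should place spin density on C8, on C4 and on the ring carbon para to C6. The forecaster argued that the lone pair of the urea nitrogen should stabilise spin on C8. It thought that the fluorine would act through a mild inductive effect, and that both effects should lower the barrier a little. Weak dispersion contact with the large substrate might lower the transition state slightly as well. The forecaster concluded with one figure for the barrier and one for C6-C7 in the transition structure.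

One convention governs what comes next: barriers start from the separate molecules, as gas-phase electronic energy. A neural network potential named OrbMol v2 gave energies and structures.

This step carries a barrier of 7.8 kcal/mol, and the blind guess of 7.0 kcal/mol for the barrier lies 0.8 kcal/mol under the calculated value. The same calculation places a reaction energy of -17.5 kcal/mol between the separate, relaxed molecules of the two sides beside it. One starting conformer stands behind the barrier.

The geometry comes next. The ring around C6 shows C8-C6 of length 1.39 Å in the path's first minimum, C8-C6 measuring 1.42 Å at the saddle and C8-C6 measuring 1.50 Å in the path's last minimum. Beside it lie C6-C4 measuring 1.39 Å at the reactant end, C6-C4 measuring 1.42 Å in the transition state and C6-C4 measuring 1.50 Å at the path's product end.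

The remaining question is the bond to the methyl carbon. The calculation gives C6-C7 measuring 1.54 Å at the product end of the path. Next to it stands C6-C7 measuring 2.17 Å in the transition state, and the guess of 2.30 Å for C6-C7 is 0.13 Å longer than the calculated value. The potential approximates ωB97M-V/def2-TZVPD. To agree with DFT on steps of this kind, the energy of the separated reactants was raised by four tenths of a kcal/mol.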